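`CCOC(=O)C1(C)CC[C:9](=[O+:5][O-:6])CC1`

The changes centre on C9: C9-O6 has to form and C9-O5 drops to a single bond in `CCOC(=O)C1(C)CC[C:9](=[O+:5][O-:6])CC1>>CCOC(=O)[C@]1(C)CC[C@@:9]2(CC1)[O:5][O:6]2`. On the left, C9 is double-bonded to O5, O5 carries the formal positive charge, and its neighbour O6 carries the formal negative charge. C9 and O6 have no bond on this side, although O5 links them. On the right, C9 is singly bonded to both oxygens, O5 and O6 are bonded to each other, and neither oxygen carries a formal charge. The new ring in that structure has three members: one carbon and two oxygens. A six-membered carbon ring is present on both sides of the arrow. C9 belongs to that ring and, on the right, to the new one as well. The ring carbon opposite C9 bears a methyl group and an ethyl ester group, and neither group takes part in the drawn bond changes.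

The step drawn here, read from left to right, is a closure of a carbonyl oxide to a dioxirane.

The open matters are the height of the barrier, the position of the transition state on the path, and the state of C9-O6 along that path. The setting, unless another is named: electronic energy, B3LYP-D3(BJ)/def2-SVP, the gas phase, with a barrier measured from the minimum at the reactant end of the path. The charges are IAO charges and the bond orders are of Wiberg's kind, in the IAO basis.

What barrier does the closure of O6 onto C9 have to pass? The calculation finds a barrier that comes to 25.7 kcal/mol in electronic energy above the minimum at the reactant end of the path at B3LYP-D3(BJ)/def2-SVP in the gas phase. Beside it stands a barrier that comes to 22.1 kcal/mol in electronic energy above the minimum at the reactant end of the path at ωB97M-V/def2-TZVP//B3LYP-D3(BJ)/def2-SVP in the gas phase.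

Where does the transition state lie? The transition state lies at 3% of the stretch of the path in which the bonds change. How far has the bond change come at that point? Judged by how far the bond change has come at the transition state, 7% (under 40% early, over 60% late), the transition state is early; the per cent of the stretch says where it lies on the way, which is another measure. The path runs in one stage.

What do C9 and O6 show near the start of the stretch in which the bonds change? At 1% of the stretch of the path in which the bonds change, the electronic energy at B3LYP-D3(BJ)/def2-SVP in the gas phase is 25.7 kcal/mol above the minimum at the reactant end of the path, with C9-O6 at 2.05 Å (bond order 0.31). Attention stays on C9-O6 at the next point of interest: at 26% of that stretch the energy is 23.2 kcal/mol, with C9-O6 at 1.92 Å (bond order 0.49). At 26% of that stretch the path is not yet at its end: the energy there lies 39.0 kcal/mol above the minimum at the product end of the path. The calculation gives a reaction energy that comes to -15.8 kcal/mol in electronic energy between the minima at the two ends of the path at B3LYP-D3(BJ)/def2-SVP in the gas phase.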